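As drawn in `CC(C)[C:4](=[O:6])[N-:2][N+:7]#[C:8]c1ccccc1>>CC(C)[c:4]1[o:6][c:8](-c2ccccc2)[n:7][n:2]1`, an isopropyl group sits on the carbonyl carbon C4 and a phenyl group sits on C8, the carbon at the far end of the nitrogen pair. The reactant is one open-chain molecule. C4 has a double bond to O6 and a single bond to N2. N2 carries a formal negative charge and is bonded to N7, which carries a formal positive charge. N7 is joined to C8 by a triple bond. The atoms O6, C4, N2, N7 and C8 make up an unbranched chain of five, with O6 at one end and C8 at the other. The reaction has one partner and one new bond: C8-O6 forms between the two ends of that chain and closes a five-membered ring. The product is neutral, the formal charges on N2 and N7 are gone, and O6 is now bound to both C4 and C8. In the same step, C4-O6 drops to a single bond, N2-C4 rises to a double bond, and C8-N7 drops to a double bond.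

The numbers of 30 reactions of our own computing, each, as drawn, a ring closure of an N-acyl nitrile imine to a 1,3,4-oxadiazole, stand together on a card (a summary in numbers, counted over reactions of one class) of this reaction's class; without exception they start from a nitrile imine whose nitrile carbon bears a carbon group and whose end nitrogen bears an acyl group, an alkoxycarbonyl group or a carbonyl group with a group bound through sulfur. At ωB97M-V/def2-TZVP//B3LYP-D3(BJ)/def2-SVP in the gas phase, all energies are electronic; a barrier counts from the minimum at the reactant end of the path. Half of the card's barriers lie under 4.9 kcal/mol, half over it; the middle eight tenths reach from 4.3 kcal/mol to 5.7 kcal/mol. Tried on its own members, each left out in turn, the median of the others misses the calculated barrier by 0.6 kcal/mol on the mean; 93% of these estimates lie within two kcal/mol. The card's estimate for this reaction, made without it, comes to 4.9 kcal/mol. 4.9 kcal/mol is the barrier from this reaction's own calculation. This barrier lies inside the span in which eight of ten of the card's barriers lie. Estimate and calculation agree to the tenth, where the card's mean error is 0.6 kcal/mol. At the saddle point, eight of ten of the card's reactions show C8-O6 at 2.26 Å to 2.33 Å; estimate 2.32 Å, calculation 2.32 Å.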